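`C/[CH:7]=[CH:10]/[CH:3]=[CH2:4].O=C1C=C(Cl)C(=O)[CH:5]=[CH:6]1`

Let us begin with what all eight paths share. Each one starts from the same two molecules, the diene `C/[CH:7]=[CH:10]/[CH:3]=[CH2:4]` and the chlorine-bearing ring `O=C1C=CC(=O)[CH:2]=[C:1]1Cl`. Each one ends in two fused six-membered rings. Take path 7 as your model: `C/[CH:7]=[CH:10]/[CH:3]=[CH2:4].O=C1C=CC(=O)[CH:2]=[C:1]1Cl>>C[C@@H:7]1[CH:10]=[CH:3][CH2:4][C@@H:2]2C(=O)C=CC(=O)[C@:1]12Cl`. Look at the two ends of the diene, C4 and C7. In every path, each of these ends takes a new bond to a ring carbon, and two bonds form. Inside the diene, C3-C10 rises to a double bond, while C4-C3 and C10-C7 drop to single bonds. At the transition state of every path, the reacting atoms form a ring of six atoms.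

So where do the paths part? The ring offers you two carbon-carbon double bonds. One of them joins C1 and C2, and C1 carries the chlorine. The other joins C5 and C6, both of which carry hydrogen, as you can see from the labels in `O=C1C=C(Cl)C(=O)[CH:5]=[CH:6]1`. Whichever of the two reacts drops to a single bond. Each double bond can also meet the diene in two orientations, which gives you four pairings. Each pairing then goes by two names, endo and exo, and that makes eight. In the pairing where C4-C2 and C7-C1 form, path 7 is endo and path 8 exo. Where C4-C1 and C7-C2 form, path 5 is endo and path 6 exo. Where C4-C6 and C7-C5 form, path 1 is endo and path 2 exo. Where C4-C5 and C7-C6 form, path 3 is endo and path 4 exo.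

That leaves you with open questions. How far has each new bond come at its transition state? How high is each barrier? Which barriers sit at the bottom of the series?

Start with the bonds, and for those you need a measure: the bond orders are of Wiberg's kind, in the IAO basis, at B3LYP-D3(BJ)/def2-SVP. The transition state is early in all eight paths. Now take one path from each pairing. C4-C2 has covered 50% of the way to its product bond order at the transition state of path 7, while C7-C1 has covered 16% of the way to its product bond order. C4-C1 has covered 35% of the way to its product bond order at the transition state of path 5, and C7-C2 has covered 37% of the way to its product bond order. C4-C6 has covered 48% of the way to its product bond order at the transition state of path 1, while C7-C5 has covered 24% of the way to its product bond order. C4-C5 has covered 43% of the way to its product bond order at the transition state of path 3, and C7-C6 has covered 31% of the way to its product bond order.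

Now the energies, and a word on how to read them: unless something else is named, an energy here is an electronic energy at ωB97M-V/def2-TZVP on geometries from B3LYP-D3(BJ)/def2-SVP in the gas phase, and a barrier is counted from the separated molecules. In the pairing that forms C4-C2 and C7-C1, the endo member comes to a barrier of 11.3 kcal/mol in electronic energy above the separated molecules at ωB97M-V/def2-TZVP//B3LYP-D3(BJ)/def2-SVP in the gas phase on path 7. Its exo member shows a barrier of 15.1 kcal/mol in electronic energy above the separated molecules at ωB97M-V/def2-TZVP//B3LYP-D3(BJ)/def2-SVP in the gas phase on path 8. Swap the orientation on the same double bond, and the endo member has a barrier of 13.2 kcal/mol in electronic energy above the separated molecules at ωB97M-V/def2-TZVP//B3LYP-D3(BJ)/def2-SVP in the gas phase on path 5. Its exo member shows a barrier of 15.9 kcal/mol in electronic energy above the separated molecules at ωB97M-V/def2-TZVP//B3LYP-D3(BJ)/def2-SVP in the gas phase on path 6. Move over to the double bond between C5 and C6, where the endo member with C4-C6 forming comes to a barrier of 10.7 kcal/mol in electronic energy above the separated molecules at ωB97M-V/def2-TZVP//B3LYP-D3(BJ)/def2-SVP in the gas phase on path 1. Its exo member shows a barrier of 13.9 kcal/mol in electronic energy above the separated molecules at ωB97M-V/def2-TZVP//B3LYP-D3(BJ)/def2-SVP in the gas phase on path 2. With C4-C5 forming, the endo member has a barrier of 10.8 kcal/mol in electronic energy above the separated molecules at ωB97M-V/def2-TZVP//B3LYP-D3(BJ)/def2-SVP in the gas phase on path 3. Its exo member shows a barrier of 14.2 kcal/mol in electronic energy above the separated molecules at ωB97M-V/def2-TZVP//B3LYP-D3(BJ)/def2-SVP in the gas phase on path 4.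

Across the eight paths you have a range of 5.2 kcal/mol between the lowest and the highest value of the barrier in electronic energy above the separated molecules at ωB97M-V/def2-TZVP//B3LYP-D3(BJ)/def2-SVP in the gas phase in the series. And the bottom of the series? The lowest barriers in electronic energy above the separated molecules at ωB97M-V/def2-TZVP//B3LYP-D3(BJ)/def2-SVP in the gas phase in the series are about the same: 10.7 kcal/mol on path 1, 10.8 kcal/mol on path 3 and 11.3 kcal/mol on path 7. Look closely at the two closest paths: the barrier in electronic energy above the separated molecules at ωB97M-V/def2-TZVP//B3LYP-D3(BJ)/def2-SVP in the gas phase of path 1 and that of path 3 lie 0.1 kcal/mol apart, which counts as about the same, and path 1 and path 3 lie too close to name a winner.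

What sets the transition states apart? Ask how evenly the two new bonds grow. In rising order of the synchronicity at the transition state: path 7, 0.49; path 8, 0.56; path 1, 0.67; path 2, 0.79, and path 4, 0.83, and path 3, 0.84, about the same; path 5, 0.96, and path 6, 0.96, about the same. Now turn to two of the exo paths: at the transition state of path 8, C7-C1 is less advanced than C4-C2, and C4-C1 and C7-C2 are about equally far along at the transition state of path 6.

Last, look at the product side, where the calculation has a reaction energy of -42.3 kcal/mol in electronic energy between the separate, relaxed molecules of the two sides at ωB97M-V/def2-TZVP//B3LYP-D3(BJ)/def2-SVP in the gas phase on path 1. Beside it stands a reaction energy of -44.7 kcal/mol in electronic energy between the separate, relaxed molecules of the two sides at ωB97M-V/def2-TZVP//B3LYP-D3(BJ)/def2-SVP in the gas phase on path 6. Does the reaction energy go along with the barrier here?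

Among the eight paths, in every pair that differs in both, the lower barrier in electronic energy above the separated molecules at ωB97M-V/def2-TZVP//B3LYP-D3(BJ)/def2-SVP in the gas phase goes with the higher reaction energy between the separate, relaxed molecules of the two sides; in nine further pairs the barrier differs though the reaction energy does not.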